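Reactant end of the path, before any bond has started to change: two molecules, nothing joined between them yet. The step as drawn: `[CH:7]#[N+:6][NH-:4].N#CC1=CC(=O)[CH:5]=[CH:1]C1=O>>N#CC1=CC(=O)[C@@H:5]2[CH:7]=[N:6][NH:4][C@@H:1]2C1=O`. As drawn, from left to right, this step is a 1,3-dipolar cycloaddition of a nitrile imine to an alkene.

Start with the small partner, `[CH:7]#[N+:6][NH-:4]`. It is a chain of three heavy atoms, C7, N6 and N4. C7 carries one hydrogen and is drawn with a triple bond to N6. N6 carries the formal plus charge. N4 carries one hydrogen and the formal minus charge. Those two hydrogens are the only substituents on the chain, and its two ends, C7 and N4, are the atoms that react.

The other partner, `N#CC1=CC(=O)[CH:5]=[CH:1]C1=O`, is a six-membered ring with two carbonyl groups opposite each other, a para-benzoquinone with two carbon-carbon double bonds in the ring. The one that reacts is C5-C1. C5 and C1 each bear one hydrogen, and each sits directly next to a ring carbonyl carbon. The cyano group stands on the other ring double bond, on the carbon bonded to the carbonyl carbon next to C1. The carbonyl carbon next to C5 is bonded to the ring carbon of that same double bond that bears a hydrogen. So the two reacting carbons differ in what lies beyond their carbonyl groups: two bonds away, C1 has the carbon with the cyano group and C5 has a carbon with a hydrogen.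

Now the bonds. Two bonds form: C7-C5 and N4-C1. This pairing puts N4 on the carbon at the cyano side of the ring. C5-C1 drops to a single bond. C7-N6 is drawn triple on the left and double on the right, and N6-N4 is drawn single on both sides. Nothing is drawn as breaking.

In the product, `N#CC1=CC(=O)[C@@H:5]2[CH:7]=[N:6][NH:4][C@@H:1]2C1=O`, a new ring runs through C5, C7, N6, N4 and C1, and it shares the C5-C1 bond with the six-membered ring. C7 and N4 each still carry their hydrogen, and neither N6 nor N4 bears a formal charge. The two carbonyl groups, the cyano group and the other ring double bond stand as they did in the reactant. At the saddle point, the calculation has the reacting atoms in a ring of five atoms. How far along the path does that saddle point lie?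

A bond's progress is the share made of its change in Wiberg bond order from end to end of the path; the energies, electronic, in the gas phase, at B3LYP-D3(BJ)/def2-SVP, count from the complex of the two partners. The step has a barrier of 6.3 kcal/mol and a reaction energy of -46.6 kcal/mol. The saddle point has C7-C5 at 2.28 Å (bond order 0.26) and N4-C1 at 2.38 Å (bond order 0.21). At the saddle point the two forming bonds have come 24% of their way on the mean; its class, 292 steps computed alike, has a median of 23%, with eight of ten from 19% to 26%: this step lies inside that span. Of these steps the half with a reaction energy of -56.1 kcal/mol or under has its saddle points at a median of 22%, the other half at 25%: in this class the bonds have come less far at the saddle points of the more downhill steps; this step is of the less downhill half. Three classes, computed alike and ordered by their median reaction energies, each with that median and, behind it, the median of how far the bonds have come at its saddle points: this step's class, 292 steps: -56.1 kcal/mol, 23%; a 1,3-dipolar cycloaddition of an azimine to an alkene, 227 steps: -29.2 kcal/mol, 38%; a four-electron ring opening of a 1-azetine, 354 steps: -6.3 kcal/mol, 47%. A next step of this step's class has 4 points to allow for around the class's median: eight of ten or more of its steps keep within that; less far the more downhill that next step is.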